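The groups next to the reacting atoms can be read off the drawn step `c1c([c:2]c(c(c1)Cl)N(C[CH:3]=[CH2:9])C(=O)[C@@H]([C@H](C(F)(F)F)C)c1ccc(cc1)Cl)[C@@H](CC(=O)O)C1CC1>>[C@H:3]1(CN(c2c(Cl)ccc([C@H](C3CC3)CC(=O)O)[c:2]12)C(=O)[C@@H]([C@H](C(F)(F)F)C)c1ccc(Cl)cc1)[CH2:9]`. C2 is the aryl carbon that bears the unpaired electron. It lies between the ring carbon with the amide nitrogen and the ring carbon with the chain that carries the cyclopropyl and carboxylic acid groups. C3 is the internal alkene carbon of the allyl group on that nitrogen, and C9 is its terminal methylene end. The bond C3-C2 forms, and C9-C3 turns into a single bond. In the product the unpaired electron sits on C9. This is a five-membered ring closure by an aryl radical onto an allyl group.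

The forecaster reasoned that the aryl radical would be very reactive because its unpaired electron would occupy an in-plane orbital. It reasoned that the step would trade a carbon-carbon pi bond for a strong sigma bond, so the transition state should be early. The forecaster expected the barrier to reflect the twisting of the allyl group over the radical orbital. The forecaster assumed that the reactant would be folded near the alkene. The short tether should add some geometric constraint, and the forming C3-C2 bond should be long at the transition state.

The optimised saddle point has a C3-C2 length of 2.29 Å in the transition structure. The guess of 2.32 Å for C3-C2 was 0.03 Å too long. The product shows C3-C2 of length 1.53 Å at the product end. The alkene bond appears with C9-C3 of length 1.32 Å in the path's first minimum, C9-C3 measuring 1.35 Å at the transition state and C9-C3 measuring 1.48 Å at the path's end.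

How large is the barrier? For the energies, the scale is gas-phase electronic energy, from the path's first minimum. The neural network potential OrbMol v2 supplied coordinates and energies. The computation shows a barrier that comes to 5.5 kcal/mol. The blind guess of 5.5 kcal/mol for the barrier turned out right to the printed digit. For the step as a whole there is a reaction energy that comes to -28.6 kcal/mol from start to end of the path. The barrier is that of a single initial conformer. The potential was trained to match ωB97M-V in def2-TZVPD.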